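The forecaster thought of a cycloaddition on seeing the two structures: a ketene adding across the carbonyl of an aldehyde to give a lactone with a four-membered ring. Partner A is `C[C:8](F)=[C:3]=O`, which bears C3 and C8, and partner B is `COC(=O)OC[CH:4]=[O:7]`, which bears C4 and O7. C8 bears a methyl group and a fluorine, and C4 bears a methylene that carries the carbonate group. Two bonds form, C8-C4 and C3-O7. C8-C3 drops to a single bond, and C4-O7 drops to a single bond.

The forecaster reasoned that C3 should be strongly electrophilic and that C8 should be nucleophilic. It reasoned that O7 should be the nucleophilic end of partner B and that C4 should be its electrophilic end. The forecaster thought that the fluorine on C8 should make partner A as a whole more electrophilic. The carbonate-bearing methylene was thought to help C4 only mildly as an acceptor. A four-membered ring would have to close in the gas phase with no catalyst present, and the forecaster set its figure for the barrier on those grounds. The forecaster pictured the two new bonds closing in one concerted event that should be strongly asynchronous. It expected C3-O7 to be close to a forming single bond at the saddle point. It expected C8-C4 to be still stretched beyond its final value there. It assumed that partner A would be bent at that point but not fully pyramidal. The forecaster concluded that the transition state should be central overall, since one bond would be advanced and the other would not.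

Energies come next. Energies are given in electronic energy at ωB97M-V/def2-TZVP//B3LYP-D3(BJ)/def2-SVP in the gas phase, unless something else is named, and a barrier is counted from the complex of the two partners. In the calculation, the path has a single stage. How high is the climb? The barrier in electronic energy above the complex of the two partners in the gas phase, always with the saddle point and the minima on both sides as optimised at B3LYP-D3(BJ)/def2-SVP, comes to 21.1 kcal/mol at B3LYP-D3(BJ)/def2-SVP, 23.6 kcal/mol at M06-2X/def2-TZVP, 19.0 kcal/mol at PBE0-D3(BJ)/def2-TZVP, 26.1 kcal/mol at ωB97X-D/6-311+G(d,p) and 23.3 kcal/mol at ωB97M-V/def2-TZVP. The blind forecast of 30.0 kcal/mol for the barrier in electronic energy above the complex of the two partners at ωB97M-V/def2-TZVP//B3LYP-D3(BJ)/def2-SVP in the gas phase was 6.7 kcal/mol too high. Between the complex and the closed ring stands a -42.2 kcal/mol reaction energy in electronic energy between the minima at the two ends of the path at ωB97M-V/def2-TZVP//B3LYP-D3(BJ)/def2-SVP in the gas phase.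

The geometry of the ring bonds is the next question. The new carbon-carbon bond shows a C8-C4 distance of 1.55 Å at the product end of the path and a C8-C4 distance of 2.36 Å at the transition state. The forecast of 2.30 Å for C8-C4 was 0.06 Å too short, which counts as a hit. The new carbon-oxygen bond shows a C3-O7 distance of 1.37 Å at the product end of the path and a C3-O7 distance of 1.84 Å at the transition state. The forecast of 1.85 Å for C3-O7 was 0.01 Å too long, which counts as a hit.

What does reaching this geometry cost each molecule? The electronic distortion energy of partner A at B3LYP-D3(BJ)/def2-SVP in the gas phase, 17.8 kcal/mol, is larger than that of partner B, 6.7 kcal/mol. Set against these two costs stands an electronic interaction energy of -10.3 kcal/mol between the two distorted partners at the transition state at B3LYP-D3(BJ)/def2-SVP in the gas phase. The frontier orbitals give a view of the pairing, and here the gap from the HOMO of partner A to the LUMO of partner B at B3LYP-D3(BJ)/def2-SVP, 5.1 eV, and the gap from the HOMO of partner B to the LUMO of partner A at B3LYP-D3(BJ)/def2-SVP, 5.3 eV, are about the same.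

By bond order is meant the Wiberg bond order in the IAO basis, by charge the IAO charge, at B3LYP-D3(BJ)/def2-SVP. The flow of charge between the molecules comes to this: partner A has given up 0.04 e of charge at the transition state, and partner B has taken up 0.04 e of charge at the transition state.

How far has each bond moved at the saddle point? The two ring bonds in the making carry a bond order of 0.25 for C8-C4 at the transition state and a bond order of 0.37 for C3-O7. The two drawn double bonds carry a bond order of 1.35 for C8-C3 and a bond order of 1.41 for C4-O7. Measured against the closed ring, C8-C4 has covered 26% of the way to its product bond order, and C3-O7 has covered 35% of the way to its product bond order. The two forming bonds have made 30% of their change in bond order on average. The blind forecast that the transition state would be central does not hold: the transition state is early.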